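What is drawn? `C=C[C@@]1(C[OH:3])C=C[C@H](n2cc(C)c(=O)[nH]c2=O)S1.CC(C)[C:8](=O)[n+:5]1ccc(N2CCCC2)cc1.CC(=O)[O-:6]>>C=C[C@@]1(C[O:3][C:8](=O)C(C)C)C=C[C@H](n2cc(C)c(=O)[nH]c2=O)S1.CC(=O)[OH:6].c1c[n:5]ccc1N1CCCC1`. On the left, O3 carries H3 in the substrate. C8, a carbonyl carbon, is bonded to the positively charged ring nitrogen N5 in the isobutyryl pyrrolidinopyridinium, and the acetate bears its negative charge on O6. On the right, O3 is bonded to C8 in the ester, the former H3 sits on O6, and the pyridine is neutral. So O3-C8 forms and H3-O6 forms, while C8-N5 breaks and O3-H3 breaks. As drawn, the step is an acyl transfer from an acyl pyridinium ion to an alcohol, with a carboxylate taking the proton.

What could be said from the drawings alone? The forecaster saw the structures, the changing bonds, the method and what was asked, but no number. The forecaster reasoned that the reactants in the gas phase would lie as a tightly bound ion pair, and that bringing O3 onto C8 would cost some barrier. It thought proton transfer to acetate would be strongly favoured in the gas phase, since that would neutralise the charges. The forecaster judged the isobutyryl pyrrolidinopyridinium a very strong acylating agent with a weak bond between C8 and N5. The pyrrolidino group should make the pyridine a somewhat poorer leaving group, and the branched isobutyryl group should raise the barrier slightly. For the transition state, the forecaster pictured a tetrahedral-like structure. It expected C8-N5 to be clearly stretched, and that the forming O3-C8 bond would be somewhat longer than a normal single bond.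

What does each number stand on? The source of coordinates and energies is a neural network potential named OrbMol v2. The potential imitates ωB97M-V/def2-TZVPD. Electronic energies were corrected by a small network trained on related steps at the potential's target DFT level. Gas-phase electronic energy is meant, measured from the starting minimum; at the reactant end the molecules lie together as one complex.

What is the barrier? The calculation gives a 7.1 kcal/mol barrier. The blind guess of 12.0 kcal/mol for the barrier ended up 4.9 kcal/mol too high. And the energy balance of the step? It comes to a -11.4 kcal/mol reaction energy from start to end of the path, where the products stay together as one complex. Just one starting arrangement and conformer of the partners was followed.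

Now the geometry. Saying how far a bond has changed needs a yardstick: GFN2-xTB yielded the Wiberg bond orders.

Where does H3 stand between its two oxygens? For its bond to O3, the calculation sets O3-H3 at 1.03 Å at the reactant end of the path beside O3-H3 of length 1.43 Å at the transition state. Its bond to O6 shows H3-O6 of length 1.06 Å at the transition state and H3-O6 at 0.98 Å in the path's last minimum. The yardstick adds an O3-H3 bond order of 0.19 in the transition structure and an H3-O6 bond order of 0.64.

That leaves C8, and the question of what joins it to O3. The two atoms share an O3-C8 bond order of 0.28. The distances are O3-C8 at 1.37 Å in the path's last minimum and O3-C8 at 2.04 Å in the transition structure. The forecast of 1.75 Å for O3-C8 proved 0.29 Å too short.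

And the bond that must break? C8 and N5 share a C8-N5 bond order of 0.83. The lengths are C8-N5 at 1.47 Å at the reactant end and C8-N5 at 1.52 Å at the transition state. The forecast of 1.75 Å for C8-N5 came out 0.23 Å too long. Zero-point energy is not part of the electronic energies, and a hydrogen moves in this step. The path ends with the pyridine off the carbon, and a shallow adduct in between cannot be ruled out at the reference level.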